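`C[C@@H:2]1[CH2:7][C@@:6]1(N)[CH:1]=O`

Which ring of atoms do the bonds change in here, and what happens to each bond in it?

At the saddle point the reacting atoms form a ring of four atoms: C1, C6, C2 and C7. The step as drawn is `C[C@@H:2]1[CH2:7][C@@:6]1(N)[CH:1]=O>>C/[CH:2]=[C:6](\N)[CH2:7][CH:1]=O`. A class here gathers steps in which the same bonds change; in this step a carbon-carbon bond forms, two carbon-carbon bonds break and a carbon-carbon single bond becomes a double bond; its fellow members are steps that start from one molecule, from two public data sets, recomputed here. The sorting looks at the changing bonds and at which of them share an atom, at nothing beyond in the molecule; the members hold up to 10 non-hydrogen atoms.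

Start with the reactant, a cyclopropane that carries an aldehyde. Its three-membered ring is made of C2, C6 and C7. C2 bears a methyl group and one hydrogen. C7 is the methylene carbon of that ring, with two hydrogens. C6 bears an amino group and the formyl group, whose carbon is C1, and it has no hydrogen. The formyl carbon C1 holds its oxygen by a double bond and carries one hydrogen.

Now the changes, bond by bond. C7-C1 forms, joining the formyl carbon to the methylene carbon. C6-C1 breaks, detaching that same carbon from C6. C2-C7 breaks, and the three-membered ring is open. C6-C2 rises to a double bond. The product `C/[CH:2]=[C:6](\N)[CH2:7][CH:1]=O` is an open chain: the formyl group now stands on C7, C6 bears the amino group on a carbon-carbon double bond to C2, and C2 bears the methyl group and one hydrogen.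

In this class one molecule passes through the saddle point; its barriers here are measured from the minimum at the reactant end of the path, at B3LYP-D3(BJ)/def2-SVP, on that level's own geometries and harmonic frequencies, the gas ideal at 1 atm, 298.15 K. A free energy of activation holds more than the electronic barrier: the changes in zero-point energy and thermal enthalpy, and the entropy change times minus the temperature. In electronic energy the barrier is 63.9 kcal/mol, in free energy 61.3 kcal/mol: this step's correction comes to -2.6 kcal/mol. -2.1 kcal/mol is the median correction over 406 of the class's steps, and -3.5 kcal/mol to -1.0 kcal/mol holds four in five of them; the step told here lies inside that range. With only the electronic barrier of a further step in hand: take off 2.1 kcal/mol, keep 1.4 kcal/mol as margin; at least four of five counted steps lay inside. Tried on this step: 63.9 kcal/mol with 2.1 kcal/mol taken off comes to 61.8 kcal/mol; the calculation gives 61.3 kcal/mol: 0.5 kcal/mol off, inside the margin.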